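Take a look at the reaction as drawn: `Brc1ccc([C:6]#[N+:4][CH-:3][C:1](C2CC2)=[O:8])cc1>>Brc1ccc(-[c:6]2[o:8][c:1](C3CC3)[cH:3][n:4]2)cc1`. The step drawn here, read from left to right, is a ring closure of a C-acyl nitrile ylide to an oxazole.

Start with what sits on the reacting atoms, and read the labels as you go. What does C6 carry? It carries a phenyl ring with a bromine para to the point of attachment, and it has a triple bond to N4. N4 bears the formal plus charge, and its other neighbour is C3. And C3? It carries one hydrogen and the formal minus charge, and it is bonded to the carbonyl carbon C1. C1 carries a cyclopropyl group, and its double bond goes to O8, the carbonyl oxygen. O8 has no other neighbour. The open chain runs O8, C1, C3, N4, C6, with O8 and C6 at its two ends.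

Which bond has to form? One bond forms: C6-O8, and it closes the chain into a ring. What happens to the bonds inside the chain? C1-O8 drops to a single bond. C3-C1 rises to a double bond. C6-N4, drawn triple in the reactant, is drawn double in the product.

What is new in the product? It holds a five-membered oxazole ring. O8 now bears two carbons, C1 and C6, and C6 keeps its bromophenyl group between the ring oxygen and the ring nitrogen. Neither N4 nor C3 carries a formal charge any more.

The class here is one where one molecule passes through the saddle point; the barriers stand above the reactant at its lowest located minimum, and B3LYP-D3(BJ)/def2-SVP supplied energies, geometries and harmonic frequencies, for an ideal gas at 298.15 K and 1 atm. The Gibbs free energy of activation is the electronic barrier plus the changes in zero-point energy and thermal enthalpy, plus the entropy term, which is minus the temperature times the change in entropy. This step shows 1.0 kcal/mol as electronic barrier and 2.4 kcal/mol in free energy, hence a correction of +1.4 kcal/mol. Over 54 counted steps of the class: a median correction of +0.9 kcal/mol, 0.0 kcal/mol to +1.6 kcal/mol for four in five; this step's correction lies inside that range. The class's lesson for a further step: electronic barrier plus 0.9 kcal/mol for the barrier in free energy; a margin of 0.9 kcal/mol covered at least four in five counted steps. Here: 1.9 kcal/mol by the sum, 2.4 kcal/mol by the calculation: 0.5 kcal/mol apart, inside the margin.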